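`C[CH:7]=[C:1]=O.COc1ccccc1[CH:8]=[O:6]`

C7-C8 and C1-O6 have to form in `C[CH:7]=[C:1]=O.COc1ccccc1[CH:8]=[O:6]>>COc1ccccc1[C@@H:8]1[C@H:7](C)[C:1](=O)[O:6]1`, and C7-C1 and C8-O6 each drops to a single bond.

The step drawn here, read from left to right, is a [2+2] cycloaddition of a ketene with a carbonyl compound to a beta-lactone.

What are the two partners? The ketene is `C[CH:7]=[C:1]=O`. C7 carries a methyl group and one hydrogen. C1 bears no further group: it has one double bond to C7 and one to an oxygen atom without a label.

The carbonyl compound is the aldehyde `COc1ccccc1[CH:8]=[O:6]`. C8 bears one hydrogen and a benzene ring and has a double bond to O6. The ring carbon next to the one holding C8 carries a methoxy group.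

Which atom goes to which? C7, the ketene carbon with the methyl group, bonds to C8, the aldehyde carbon. C1, the ketene carbon with the oxygen, bonds to O6, the aldehyde oxygen. Each partner contributes one double bond to these changes: C7-C1 from the ketene and C8-O6 from the aldehyde. The double bond from C1 to its unlabelled oxygen stands on both sides of the arrow, and the methyl group, the benzene ring and the methoxy group keep the bonds they have as drawn.

What is new in the product? The product `COc1ccccc1[C@@H:8]1[C@H:7](C)[C:1](=O)[O:6]1` holds a four-membered ring of C1, C7, C8 and O6, with O6 as its one ring oxygen and C1 as a ring carbonyl carbon. C7 now bears its methyl group and hydrogen as ring substituents, C8 its hydrogen and the methoxy-substituted benzene ring, and both are drawn as stereocentres.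

Gas phase, electronic energies, barriers from the separated molecules; the geometries come from B3LYP-D3(BJ)/def2-SVP.

Between B3LYP-D3(BJ)/def2-SVP and B3LYP-D3(BJ)/def2-TZVP this step's barrier moves by +3.1 kcal/mol: from 16.9 kcal/mol to 20.0 kcal/mol.

Eight of ten of the 357 steps of its class computed alike show a move between +2.2 kcal/mol and +4.1 kcal/mol, with a median of +3.0 kcal/mol: this step lies inside that span.

A next step of this class computed alike: its barrier at B3LYP-D3(BJ)/def2-SVP plus the class's median, give or take 1.1 kcal/mol, is what to expect at B3LYP-D3(BJ)/def2-TZVP: it held in eight of ten or more of these steps.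

Held against this step: the sum, 19.9 kcal/mol, lies 0.1 kcal/mol from the barrier at B3LYP-D3(BJ)/def2-TZVP, 20.0 kcal/mol: inside the allowance.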